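Start with the groups on and next to the reacting atoms, and read them off the step as drawn: `C[C:1]#[N+:6][O-:2].O=C1C=CC(=O)[CH:3]=[C:9]1F>>C[C:1]1=[N:6][O:2][C@:9]2(F)C(=O)C=CC(=O)[C@H:3]12`. As drawn, from left to right, this step is a 1,3-dipolar cycloaddition of a nitrile oxide to an alkene.

What stands on the left? One molecule is `C[C:1]#[N+:6][O-:2]`: you see a methyl group on C1, then the chain C1, N6, O2, with a formal positive charge on N6 and a formal negative charge on O2. The other is `O=C1C=CC(=O)[C:9](F)=[CH:3]1`, a six-membered ring with two carbonyl groups. Which of its atoms react? C3 and C9, joined by a ring double bond. C9 carries the fluorine, C3 carries a hydrogen, and each of the two is bonded to a carbonyl carbon.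

What stands on the right? One molecule, `C[C:1]1=[N:6][O:2][C@:9]2(F)C(=O)C=CC(=O)[C@H:3]12`. Two bonds are new: C1-C3 forms, and O2-C9 forms. The drawing shows no bond broken outright. C3-C9 drops to a single bond, and C1-N6, triple on the left, is drawn double on the right. The formal charges on N6 and O2 are gone. The new five-membered ring runs C1, N6, O2, C9, C3, and it shares the C3-C9 bond with the six-membered ring. In the product, C9 is bonded to fluorine, O2, C3 and a carbonyl carbon; C3 is bonded to hydrogen, C1, C9 and a carbonyl carbon.

Reaction energies are differences between the separate, relaxed molecules of the two sides; both levels are run on one set of geometries, from B3LYP-D3(BJ)/def2-SVP; the comparison is of electronic energies in the gas phase. This step's reaction energy is -43.8 kcal/mol at M06-2X/def2-TZVP and -48.9 kcal/mol at ωB97M-V/def2-TZVP; that is a shift of -5.1 kcal/mol. In this class, with 1,539 steps counted, the median shift is -4.3 kcal/mol, with eight of ten between -5.1 kcal/mol and -3.3 kcal/mol; among those counted, this step lies at the lower end of that span. For a further step of this class, the estimate of the reaction energy at ωB97M-V/def2-TZVP is the value at M06-2X/def2-TZVP less 4.3 kcal/mol; the margin is 1.0 kcal/mol (how far the span above reaches from its median); that margin is on the change of level alone. Applied to this step, the rule turns -43.8 kcal/mol into -48.1 kcal/mol (less 4.3 kcal/mol), against -48.9 kcal/mol at ωB97M-V/def2-TZVP; the difference, 0.8 kcal/mol, is inside the margin.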